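Trust only what the drawing can prove, and begin there. The alkyne `[CH:9]#[C:8]c1cccs1` has two ends that differ: C8 bears the thiophene ring, and C9 bears one hydrogen and nothing else. The borane `C[BH:2]C` has a boron atom, B2, carrying two methyl groups and one hydrogen, H2. The step as drawn runs `c1csc([C:8]#[CH:9])c1.C[BH:2]C>>C[B:2](C)/[CH:9]=[CH:8]/c1cccs1`.

The step drawn here, read from left to right, is a hydroboration of an alkyne by a free monomeric borane, boron and hydrogen adding to one side over four centres.

Compare the two sides atom by atom. C9-B2 forms, so boron ends on the carbon that carried the lone alkyne hydrogen. C8-H2 forms, so H2 ends on the carbon that carries the ring. B2-H2 breaks. Two bonds form and one breaks. C9-C8 is a triple bond on the left of the arrow and a double bond on the right. The ring and both methyl groups keep all their bonds in the drawing. In the product, as drawn, B2 and H2 stand on the same side of C9-C8.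

The drawing is silent on distances and energies; those come from the calculation alone. The yardsticks come first: unless something else is named, an energy here is an electronic energy at B3LYP-D3(BJ)/def2-SVP in the gas phase, and a barrier is counted from the complex of the two partners. For the bonds, the bond orders are of Wiberg's kind, in the IAO basis and the charges are IAO charges.

Where on the path does the transition state lie? The transition state comes at 25% of the stretch of the path in which the bonds change. With that place fixed, how far apart do B2, C9, C8 and H2 stand there? At 25% of the stretch of the path in which the bonds change the electronic energy at B3LYP-D3(BJ)/def2-SVP in the gas phase is 6.5 kcal/mol above the complex of the two partners, with C9-B2 at 1.80 Å (bond order 0.51), C8-H2 at 1.92 Å (0.09), B2-H2 at 1.24 Å (0.79).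

How high is that point, then? The calculation gives a barrier of 6.5 kcal/mol in electronic energy above the complex of the two partners at B3LYP-D3(BJ)/def2-SVP in the gas phase. Beside it stands a barrier of 7.2 kcal/mol in electronic energy above the complex of the two partners at ωB97M-V/def2-TZVP//B3LYP-D3(BJ)/def2-SVP in the gas phase.

And does a place on the path say how far the bonds have come? Judged by how far the bond changes have come at the transition state, 25% on average (under 40% early, over 60% late), the transition state is early; the per cent of the stretch says where it lies on the way, which is another measure.

Now check C9-B2 at that same saddle point against the two other drawn bonds. C9-B2 is further along than C8-H2 at the transition state, and at the transition state, B2-H2 is less advanced than C9-B2.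

The path has a single stage.

Further along the path, has H2 really left B2, and is it really bonded to C8, with C9-B2 still in place? At 98% of the stretch of the path in which the bonds change the electronic energy at B3LYP-D3(BJ)/def2-SVP in the gas phase is 34.0 kcal/mol below the complex of the two partners, with C9-B2 at 1.58 Å (bond order 0.98), C8-H2 at 1.11 Å (0.90), B2-H2 at 2.20 Å (0.03).

The point at 98% of that stretch is not the path's end: its energy stands 18.7 kcal/mol above the minimum at the product end of the path. The calculation finds a -52.7 kcal/mol reaction energy in electronic energy between the minima at the two ends of the path at B3LYP-D3(BJ)/def2-SVP in the gas phase.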